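Start at the reactant end of the path, where the two molecules are still apart and every bond stands as drawn: `O=c1o[cH:5][cH:2][c:6](C(F)(F)F)[cH:8]1.CO[C:3]#[CH:1]>>CO[C:3]1=[CH:1][C@@H:5]2OC(=O)[C@H:8]1[C:6](C(F)(F)F)=[CH:2]2`. As drawn, from left to right, this step is a Diels-Alder reaction of a 2-pyrone with an alkyne.

The pyrone is a six-membered ring of five carbons and one oxygen. One ring carbon carries a carbonyl oxygen and sits beside the ring oxygen, which makes the ring a cyclic ester. Walk round the ring from the ring oxygen: C5 with a hydrogen, C2 with a hydrogen, C6 with the trifluoromethyl group, C8 with a hydrogen, and then the carbonyl carbon, joined to the ring oxygen. As drawn, the ring holds two carbon-carbon double bonds, C2-C5 and C8-C6. The other molecule is a short alkyne: C3 bears a methoxy group, C1 bears a hydrogen, and a triple bond joins the two.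

The reacting atoms of the pyrone are C5 and C8. C5 has the ring oxygen as its neighbour. C8 has the carbonyl carbon on one side and C6, the carbon with the trifluoromethyl group, on the other. On the alkyne, the methoxy oxygen sits directly on C3.

Two bonds form in this step: C8-C3 is one new bond, and C5-C1 is the other. The carbon with the methoxy group thus ends up on the ring carbon next to the carbonyl group, and the carbon with the hydrogen ends up on the ring carbon next to the ring oxygen. Nothing breaks outright as drawn. The remaining changes are changes of bond order between atoms that stay bonded. C6-C2 rises to a double bond. C8-C6 drops to a single bond, and C2-C5 drops to a single bond. C3-C1, a triple bond in the alkyne, stands as a double bond in the product.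

The product is `CO[C:3]1=[CH:1][C@H:5]2[CH:2]=[C:6](C(F)(F)F)[C@@H:8]1C(=O)O2`, a bridged structure. C5 and C8 are its two bridgehead carbons, and three bridges of two atoms each join them: C1 and C3 with their double bond and the methoxy group on C3; C2 and C6 with their double bond and the trifluoromethyl group on C6; and the ring oxygen with the carbonyl carbon, the ester link intact.

Energies are electronic, at B3LYP-D3(BJ)/def2-SVP in the gas phase, counted from the complex of the two partners; how far a bond has come means the share made of its change in Wiberg bond order between the path's two ends. The barrier comes to 24.6 kcal/mol, the reaction energy to -42.3 kcal/mol. The saddle point in numbers: C8-C3 2.29 Å (bond order 0.27) and C5-C1 2.23 Å (bond order 0.32). 30%: so far, on the mean, the two forming bonds have come at the saddle point; over 157 steps of the class, computed alike, the median is 33%, and the middle eight tenths run from 31% to 35%: this step lies at the lower edge of that span, within a point of its end. Halved at the median of their reaction energies, -31.9 kcal/mol, these steps show a median of 32% at the saddle points of the more downhill half and of 34% in the other half: in this class the bonds have come less far at the saddle points of the more downhill steps; this step is of the more downhill half. Three classes computed alike, in the order of their median reaction energies, each with that median and with the median of how far the bonds have come at its saddle points: a 1,3-dipolar cycloaddition of a nitrile oxide to a thiocarbonyl group, 64 steps: -35.4 kcal/mol, 23%; this step's class, 157 steps: -31.9 kcal/mol, 33%; an uncatalysed transfer of two hydrogens from an alcohol to an imine, 76 steps: +3.8 kcal/mol, 52%. On a next step of this step's class allow for 2 points to either side of the class's median: eight of ten or more of its steps lie within that; less far the more downhill that next step is. At the more reliable ωB97M-V/def2-TZVP the median reaction energy for the 1,3-dipolar cycloaddition of a nitrile oxide to a thiocarbonyl group would be about -45 kcal/mol in place of -35.4 kcal/mol.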